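`CO[B:1](OC)[CH2:9][C:6]#[CH:4].CC(C)[CH:8]=[O:5]`

Let us start with what stands on the board. B1 carries two methoxy groups and the methylene C9. C9 is bonded to C6, and C6 is triple-bonded to the terminal C4, which bears one hydrogen. The other partner is an aldehyde: C8 carries an isopropyl group and a hydrogen, and it is double-bonded to O5. As drawn, we have `CO[B:1](OC)[CH2:9][C:6]#[CH:4].CC(C)[CH:8]=[O:5]>>CO[B:1](OC)[O:5][C@@H:8](C(C)C)[CH:4]=[C:6]=[CH2:9]`.

As drawn, from left to right, this step is a propargylboration of an aldehyde, in which the far end of the triple bond takes the carbonyl carbon over a ring of six.

Reading the two sides against each other, C4-C8 forms, B1-O5 forms and C9-B1 breaks. C6-C9 rises to a double bond, C4-C6 drops from a triple to a double bond, and O5-C8 drops to a single bond.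

What should all this cost? The forecaster reasoned that the methoxy groups would donate lone-pair density into the empty boron orbital and weaken the Lewis acidity of B1. It reasoned that the contact of O5 with B1 would then be less favourable. The forecaster expected substantial geometric distortion on the way to the transition state. Bending the linear alkyne into an allene fragment should cost energy as well.

And what should the step release? The forecaster reasoned that the boron-oxygen bond and the new carbon-carbon bond would be the gains. It expected the boron-carbon bond and the carbonyl pi bond to be the losses. The allene should be less stable than the alkyne by a noticeable margin. The forecaster concluded that the step should be clearly downhill, with the boron-oxygen bond as the dominant gain.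

Now we need a convention. Unless something else is named, an energy here is an electronic energy at ωB97M-V/def2-TZVP on geometries from B3LYP-D3(BJ)/def2-SVP in the gas phase, and a barrier is counted from the separated molecules. For our saddle point the calculation gives a 6.1 kcal/mol barrier in electronic energy above the separated molecules at ωB97M-V/def2-TZVP//B3LYP-D3(BJ)/def2-SVP in the gas phase. On the height of this saddle point, the blind forecast of 22.0 kcal/mol for the barrier in electronic energy above the separated molecules at ωB97M-V/def2-TZVP//B3LYP-D3(BJ)/def2-SVP in the gas phase lies 15.9 kcal/mol over the calculated value.

Let us walk through the kinds of energy. Zero-point energy is the vibrational energy that a molecule keeps even in its lowest vibrational state. With that term included we stand at a 7.5 kcal/mol barrier in electronic energy with zero-point energy above the separated molecules at ωB97M-V/def2-TZVP//B3LYP-D3(BJ)/def2-SVP in the gas phase. The enthalpy comes out as a 6.4 kcal/mol barrier in enthalpy above the separated molecules at ωB97M-V/def2-TZVP//B3LYP-D3(BJ)/def2-SVP in the gas phase. Free energy is next, and here we find a 22.3 kcal/mol barrier in free energy (harmonic, 1 atm) above the separated molecules at ωB97M-V/def2-TZVP//B3LYP-D3(BJ)/def2-SVP in the gas phase. Treating the low modes differently brings us to a 22.2 kcal/mol barrier in free energy (low modes after Grimme, 1 atm) above the separated molecules at ωB97M-V/def2-TZVP//B3LYP-D3(BJ)/def2-SVP in the gas phase. Changing the standard state as well, we arrive at a 20.3 kcal/mol barrier in free energy (low modes after Grimme, 1 M) above the separated molecules at ωB97M-V/def2-TZVP//B3LYP-D3(BJ)/def2-SVP in the gas phase.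

Where do we start the count? The two partners offer a second starting point, and from there we count a 12.9 kcal/mol barrier in electronic energy above the complex of the two partners at ωB97M-V/def2-TZVP//B3LYP-D3(BJ)/def2-SVP in the gas phase. In free energy we have a 15.6 kcal/mol barrier in free energy (low modes after Grimme, 1 atm) above the complex of the two partners at ωB97M-V/def2-TZVP//B3LYP-D3(BJ)/def2-SVP in the gas phase.

Where does the step lead? The step ends on a reaction energy in electronic energy between the minima at the two ends of the path at ωB97M-V/def2-TZVP//B3LYP-D3(BJ)/def2-SVP in the gas phase that comes to -37.4 kcal/mol. We also note a reaction energy in electronic energy between the minima at the two ends of the path at B3LYP-D3(BJ)/def2-SVP in the gas phase that comes to -39.2 kcal/mol. We close with a reaction energy in electronic energy between the separate, relaxed molecules of the two sides at ωB97M-V/def2-TZVP//B3LYP-D3(BJ)/def2-SVP in the gas phase that comes to -44.2 kcal/mol. The blind forecast of -20.0 kcal/mol for the reaction energy in electronic energy between the separate, relaxed molecules of the two sides at ωB97M-V/def2-TZVP//B3LYP-D3(BJ)/def2-SVP in the gas phase lies 24.2 kcal/mol over the calculated value.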